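Let us read the bonds that change straight off the drawing: `[H]/N=C(\N)[C:6](=O)[CH3:3].N[C:5]#[N:9]>>[H]/N=C(\N)[C:6](=O)/[N:9]=[C:5](/N)[CH3:3]`. One partner is a methyl ketone whose carbonyl carbon also carries an amidine group; the other is cyanamide, an amino group on a nitrile. In the product the nitrile unit stands between the carbonyl carbon and the methyl group. C3-C5 forms, C6-N9 forms, C3-C6 breaks. The reacting atoms close a ring of four atoms at the transition state. In the calculation, the reactant end of the path is one complex in which the two partners lie side by side.

Atom by atom, the IAO charge, at B3LYP-D3(BJ)/def2-SVP, in e at the reactant end of the path, then at the transition state, then at the product end: C3 -0.43, -0.56, -0.42; C6 0.38, 0.40, 0.41; N9 -0.33, -0.22, -0.35; C5 0.20, 0.36, 0.33.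

C3 is the methyl carbon that leaves the carbonyl group, and N9 is the nitrile nitrogen of cyanamide. We find that C3 is more negative at the transition state than at either end of the path: by 0.13 e than at the reactant end, by 0.14 e than at the product end; N9 is more positive at the transition state than at either end of the path: by 0.11 e than at the reactant end, by 0.13 e than at the product end. C5 is the nitrile carbon, with the amino group on one side and N9 on the other; among the labelled atoms C5 has become more positive by 0.16 e on the way to the transition state, more than any other.

Bond by bond, the Wiberg order (IAO basis, at B3LYP-D3(BJ)/def2-SVP) at the reactant end of the path, the transition state, the product end: C3-C5 0.00, 0.25, 1.00; C6-N9 0.00, 0.71, 1.22; C3-C6 1.01, 0.48, 0.01; C5-N9 2.74, 2.13, 1.63.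

C6-N9 joins the carbonyl carbon to the nitrile nitrogen, and C3-C5 joins the methyl carbon to the nitrile carbon. For these, among the bonds that form or break the one furthest along at the transition state is C6-N9, which forms, at 59% of its change in bond order; the one least far along is C3-C5, which forms, at 25%. Over the bonds that form or break (C3-C5, C6-N9 and C3-C6), and not over those that only change their order, the synchronicity at the transition state comes to 0.77; at 1 all of them would have gone through the same share of their change in bond order.

The Wiberg orders of an atom's own changing bonds, summed at the reactant end of the path, then at the transition state, then at the product end: C3 (C3-C5 and C3-C6): 1.01, 0.73, 1.01, with its lowest value at the transition state; N9 (C6-N9 and C5-N9): 2.74, 2.84, 2.85, with a value at the transition state that is neither its lowest nor its highest by as much as 0.10; C5 (C3-C5 and C5-N9): 2.74, 2.38, 2.63, with its lowest value at the transition state. Lowest at the transition state, by 0.10 or more against both ends, in 95, neither lowest nor highest by that much in 5, highest in 0: that is how the sum of the orders of an atom's changing bonds stands in every 100 labelled atoms, in the steps computed for this set as this one was, that have two or more such bonds and are more negative at the transition state than at either end of the path; C3 is among the 95 with the lowest sum at the transition state.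

For the passage of the methyl group across this four-membered ring of reacting atoms the computed step has a barrier of 74.2 kcal/mol in electronic energy above the separated molecules at ωB97M-V/def2-TZVP//B3LYP-D3(BJ)/def2-SVP in the gas phase.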